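`CO[C:9]([S:7][CH2:4][CH:1]=[CH2:5])=[CH2:6]`

Two sigma bonds change hands in this step: C6-C5 forms and S7-C4 breaks. In the reactant `CO[C:9]([S:7][CH2:4][CH:1]=[CH2:5])=[CH2:6]` the sulfur S7 links the allyl carbon C4 to C9, which also bears the methoxy group and the terminal methylene C6. The other allyl end, C5, is doubly bonded to C1. In the product `CO[C:9](=[S:7])[CH2:6][CH2:5][CH:1]=[CH2:4]` the chain is joined through C6 and C5, and sulfur is bound to C9 alone. The remaining four bonds adjust accordingly. C9-S7 rises to a double bond, and C4-C1 rises to a double bond. C6-C9 drops to a single bond, and C1-C5 drops to a single bond. At the saddle point the six reacting atoms C6, C5, C1, C4, S7 and C9 form a ring, and its shape is a chair. How high does this saddle point lie above the reactant, how much energy does the rearrangement set free, and how far does each answer depend on the level chosen? For all energies below, the level is B3LYP-D3(BJ)/def2-SVP in the gas phase and the energies are given in electronic energy, unless something else is named; a barrier is counted from the reactant at its lowest located minimum. At the geometry's own level the optimised structures yield a 16.7 kcal/mol barrier in electronic energy above the reactant at its lowest located minimum at B3LYP-D3(BJ)/def2-SVP in the gas phase. The two sides of the step are separated by a reaction energy of -18.6 kcal/mol in electronic energy between the separate, relaxed molecules of the two sides at B3LYP-D3(BJ)/def2-SVP in the gas phase. Every other level is a single point on the same set of optimised structures. Across the whole set, on the geometries optimised at B3LYP-D3(BJ)/def2-SVP, the saddle point's and those of the minima on both sides, the barrier in electronic energy above the reactant at its lowest located minimum in the gas phase comes to 16.7 kcal/mol at B3LYP-D3(BJ)/def2-SVP, 18.0 kcal/mol at B3LYP/6-31G(d), 20.3 kcal/mol at M06-2X/6-31G(d), 17.9 kcal/mol at PBE0-D3(BJ)/def2-SVP, 19.2 kcal/mol at PBE0-D3(BJ)/def2-TZVP and 23.7 kcal/mol at ωB97M-V/def2-TZVP. The shifts are taken one level at a time, beginning with the level closest in name to the geometry's own: in electronic energy in the gas phase, the change from B3LYP-D3(BJ)/def2-SVP to B3LYP/6-31G(d)//B3LYP-D3(BJ)/def2-SVP raises the barrier, counted from the reactant at its lowest located minimum, by 1.3 kcal/mol. This level gives a reaction energy of -19.7 kcal/mol in electronic energy between the separate, relaxed molecules of the two sides at B3LYP/6-31G(d)//B3LYP-D3(BJ)/def2-SVP in the gas phase. With the same basis set and another functional, in electronic energy in the gas phase, the change from B3LYP-D3(BJ)/def2-SVP to M06-2X/6-31G(d)//B3LYP-D3(BJ)/def2-SVP raises the barrier, counted from the reactant at its lowest located minimum, by 3.7 kcal/mol. The accompanying result is a reaction energy of -19.1 kcal/mol in electronic energy between the separate, relaxed molecules of the two sides at M06-2X/6-31G(d)//B3LYP-D3(BJ)/def2-SVP in the gas phase. Next come the two levels that share one functional and differ in basis set. For the first of them, in electronic energy in the gas phase, the change from B3LYP-D3(BJ)/def2-SVP to PBE0-D3(BJ)/def2-SVP//B3LYP-D3(BJ)/def2-SVP raises the barrier, counted from the reactant at its lowest located minimum, by 1.3 kcal/mol. Its single points return a reaction energy of -19.6 kcal/mol in electronic energy between the separate, relaxed molecules of the two sides at PBE0-D3(BJ)/def2-SVP//B3LYP-D3(BJ)/def2-SVP in the gas phase. For the second, in electronic energy in the gas phase, the change from B3LYP-D3(BJ)/def2-SVP to PBE0-D3(BJ)/def2-TZVP//B3LYP-D3(BJ)/def2-SVP raises the barrier, counted from the reactant at its lowest located minimum, by 2.5 kcal/mol. Here the calculation finds a reaction energy of -16.4 kcal/mol in electronic energy between the separate, relaxed molecules of the two sides at PBE0-D3(BJ)/def2-TZVP//B3LYP-D3(BJ)/def2-SVP in the gas phase. One level remains, and for it in electronic energy in the gas phase, the change from B3LYP-D3(BJ)/def2-SVP to ωB97M-V/def2-TZVP//B3LYP-D3(BJ)/def2-SVP raises the barrier, counted from the reactant at its lowest located minimum, by 7.1 kcal/mol. Its value for the two sides is a reaction energy of -16.3 kcal/mol in electronic energy between the separate, relaxed molecules of the two sides at ωB97M-V/def2-TZVP//B3LYP-D3(BJ)/def2-SVP in the gas phase.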